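`CC(C)C[C@@:6]1(C)[CH:9]=[CH:1][O:3]1>>CC(C)C/[C:6](C)=[CH:9]/[CH:1]=[O:3]`

`CC(C)(C)[C@:6]1(C)[CH:9]=[CH:1][O:3]1>>CC(C)(C)/[C:6](C)=[CH:9]/[CH:1]=[O:3]`

Taken from left to right as drawn, the one reaction is a four-electron ring opening of a 2H-oxete and so is the other.

Common to the isobutyl member and the tert-butyl member is the four-membered ring on the left-hand side, which holds one oxygen and three carbons. Its atoms are O3, C1, C9 and C6, with C1 and C9 joined by a double bond and a methyl group on C6. The right-hand side of each member is an open chain with an aldehyde group at one end, C1 carrying O3. Relative to the left-hand side, O3-C6 is lost. O3-C1 rises to a double bond, C9-C6 rises to a double bond, and C1-C9 drops to a single bond. The one group changed is the second substituent on C6, an atom whose bonds change: isobutyl in the isobutyl member, tert-butyl in the tert-butyl member. It stands on C6 on both sides, a ring carbon at the left and one end of the C9-C6 double bond at the right. In the tert-butyl member C6 is bonded to the group's branching carbon; in the isobutyl member a methylene carbon stands between the two.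

Only the medium changes; the reaction energies stay electronic and at B3LYP-D3(BJ)/def2-SVP; for both members the reaction energy is taken between the reactant and the product, each at its lowest located minimum, right-hand side less left-hand side; a difference of 1.0 kcal/mol or less is too close to call; above that, the lower reaction energy is the more negative or less positive one; structures are not part of the comparison: reactants and products are the gas-phase ones in both media.

In the gas phase the reaction energy of the isobutyl member is -27.9 kcal/mol and that of the tert-butyl member -25.8 kcal/mol: the isobutyl member is lower in reaction energy by 2.1 kcal/mol.

The reaction energies in a conductor-like polarizable continuum model of acetonitrile are -29.1 kcal/mol (the isobutyl member) and -27.1 kcal/mol (the tert-butyl member), so that the isobutyl member lies 2.0 kcal/mol lower.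

The difference, the tert-butyl member's reaction energy less the isobutyl member's, is what a formal exchange would cost or give: the tert-butyl member's reaction forwards together with the isobutyl member's backwards.

As the medium changes, the isobutyl member's reaction energy shifts by -1.2 kcal/mol, the tert-butyl member's by -1.3 kcal/mol; that takes the difference from +2.1 kcal/mol to +2.0 kcal/mol: a change of 0.1 kcal/mol.

From 264 reactions of this class 368 pairs were formed and counted: this change of medium shifts a reaction energy by 1.0 kcal/mol and the difference within a pair by 0.6 kcal/mol, median sizes; in eight pairs out of ten the difference changes by at most 1.1 kcal/mol; a lower member can be named in the gas phase in 303 pairs: in the conductor-like model of acetonitrile the same member is lower in 289, the other in none, and the call is too close in 14; that count includes this pair.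

For one more pair from the class, carry the difference in the gas phase over unchanged; eight times out of ten the difference in the conductor-like model of acetonitrile lies within 1.1 kcal/mol of that; in 289 of the 303 ranked pairs the lower member stays the same; one reaction energy alone shifts by 1.0 kcal/mol in the median, more than the 0.6 kcal/mol of a difference but short of double; what is measured is the change of medium, not the error of the continuum model.

For this pair the rule is off by 0.1 kcal/mol, a miss within the 1.1 kcal/mol that covers eight pairs in ten; in the gas phase as in the conductor-like model of acetonitrile, the lower reaction energy belongs to the isobutyl member.

How often such an estimate holds was counted on some computed cases of the class; for further cases it may hold less often.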